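Two bonds have to be made in `[CH:8]#[N+:1][CH2-:2].Fc1c(F)c(F)c(C[C:4]#[CH:9])c(F)c1F>>Fc1c(F)c(F)c(C[C:4]2=[CH:9][CH:8]=[N:1][CH2:2]2)c(F)c1F`: C8-C9 and C2-C4. No bond is drawn as breaking outright. C4 and C9 are the alkyne carbons, joined by a triple bond; C4 carries a methylene group, and on that sits a benzene ring with five fluorine atoms. C8 is the carbon triply bonded to N1, and C2 is the methylene end on the other side of N1, with a formal negative charge against the formal positive charge on N1. In the product C9-C4 is drawn as a double bond, as is C8-N1, and C2, C4, C9, C8 and N1 make up a five-membered ring. The step drawn here, read from left to right, is a 1,3-dipolar cycloaddition of a nitrile ylide to an alkyne.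

So much the drawing gives, and it gives no energy. What has to be known is how high the saddle point between these two sides stands, and how much that height depends on the level used. The saddle point and the minima on both sides were optimised at B3LYP-D3(BJ)/def2-SVP, and every other level here is a single point on those structures. Here the level is B3LYP-D3(BJ)/def2-SVP in the gas phase, energies are told in electronic energy and a barrier is measured from the separated molecules, save where something else is named.

Before any barrier, the differences. What does the dispersion term contribute? At B3LYP-D3(BJ)/def2-SVP, in electronic energy, the D3(BJ) dispersion term lowers the barrier, counted from the separated molecules, by 5.2 kcal/mol. And what happens on the move to another functional and another basis set? Going from B3LYP-D3(BJ)/def2-SVP to M06-2X/def2-TZVP//B3LYP-D3(BJ)/def2-SVP, in electronic energy in the gas phase, raises the barrier, counted from the separated molecules, by 2.8 kcal/mol.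

Only now the barriers themselves, in the same order of levels: how high is the saddle point at each? In the calculation, one set of structures, the saddle point and the minima on both sides as optimised at B3LYP-D3(BJ)/def2-SVP, gives a barrier in electronic energy above the separated molecules in the gas phase of 6.2 kcal/mol at B3LYP-D3(BJ)/def2-SVP, 11.4 kcal/mol at B3LYP/def2-SVP and 9.0 kcal/mol at M06-2X/def2-TZVP.

The two ends of the step need the same scrutiny. What energy separates the two sides? The calculation first offers a reaction energy of -94.7 kcal/mol in electronic energy between the separate, relaxed molecules of the two sides at B3LYP-D3(BJ)/def2-SVP in the gas phase. Next comes a reaction energy of -88.5 kcal/mol in electronic energy between the separate, relaxed molecules of the two sides at B3LYP/def2-SVP//B3LYP-D3(BJ)/def2-SVP in the gas phase. Last stands a reaction energy of -92.4 kcal/mol in electronic energy between the separate, relaxed molecules of the two sides at M06-2X/def2-TZVP//B3LYP-D3(BJ)/def2-SVP in the gas phase.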